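Study note, for later. The forecaster could see the structures, the bonds that change, the level, the medium and what was asked, and it could see no number of the calculation.

As drawn, from left to right, this step is a 1,3-dipolar cycloaddition of an azomethine ylide to an alkene.

Partner A is `[CH2-:1]/[N+:5](C)=[CH:8]/C(C)=O`, which bears C1, N5 and C8, and partner B is `[CH2:4]=[CH:3]C(N)=O`, which bears C3 and C4.

Reading partner A as drawn: N5 carries a methyl group and a formal positive charge, C1 is a methylene end with a formal negative charge, and C8 carries an acetyl group. Partner B is a terminal alkene, with C4 as its methylene end and C3 carrying the amide group. C8-C3 and C1-C4 are the two new bonds, and C3-C4 and N5-C8 each drop to a single bond. The drawn product has a five-membered ring with one nitrogen in it.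

Now the forecaster's line of thought, kept short. The forecaster reasoned that C1 would be the nucleophilic end of partner A because the acetyl group would drain density from C8 into its carbonyl. It reasoned that the amide group would pull density away from C3 and leave C4 as the electrophilic site. Pairing C1 with C4 would then match nucleophile to electrophile. C1-C4 was expected to be clearly the shorter forming bond at the transition state. C8-C3 was expected to stay considerably longer because it would join the two more substituted carbons. For the barrier, the forecaster argued that the acetyl group would stabilize the ylide and make its delocalization costly to disrupt. That cost should decide the height of the climb above the complex. The forecaster concluded that the transition state would sit early on the path because the new bonds would still be long and the ring unformed.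

On to the computed path. The calculation follows the exo transition state, and the path runs in one stage.

The optimised saddle point has C8-C3 at 2.68 Å at the transition state. The forecast of 2.60 Å for C8-C3 is 0.08 Å shorter than the calculated value and counts as a hit.

The other new bond comes in with C1-C4 at 2.27 Å. The forecast of 2.20 Å for C1-C4 is 0.07 Å shorter than the calculated value and counts as a hit.

For scale, the finished ring has C8-C3 at 1.56 Å at the product end of the path and C1-C4 at 1.55 Å.

Lengths alone give no measure of progress, so bond orders come next. A note on terms: by bond order is meant the Wiberg bond order in the IAO basis, by charge the IAO charge, at B3LYP-D3(BJ)/def2-SVP. The saddle point carries C8-C3 with a bond order of 0.15 at the transition state and C1-C4 with a bond order of 0.31. On the side of the bonds that were there from the start, the same structure has C3-C4 with a bond order of 1.61 and C1-N5 with a bond order of 1.38. Put as progress, C8-C3 stands at 13% of its change in bond order, and C1-C4 stands at 27% of its change in bond order. On average the two forming bonds stand at 20% of their change in bond order. The blind forecast that the transition state would be early holds: the transition state is early.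

On the question of sequence, along the path C8-C3 lags behind C1-C4. The same structure carries a synchronicity of 0.64 at the transition state.

Then the frontier orbitals of the separate partners. One pairing to set side by side is the HOMO of partner A at -5.2 eV at B3LYP-D3(BJ)/def2-SVP and the LUMO of partner B at -1.0 eV at B3LYP-D3(BJ)/def2-SVP. The reverse pairing uses the HOMO of partner B at -6.9 eV at B3LYP-D3(BJ)/def2-SVP and the LUMO of partner A at -1.5 eV at B3LYP-D3(BJ)/def2-SVP. The gap from the HOMO of partner B to the LUMO of partner A at B3LYP-D3(BJ)/def2-SVP, 5.4 eV, is larger than the gap from the HOMO of partner A to the LUMO of partner B at B3LYP-D3(BJ)/def2-SVP, 4.2 eV. On the charge side, partner A has given up 0.14 e of charge at the transition state, and partner B has taken up 0.14 e of charge at the transition state.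

Energies last, and a convention comes with them: unless something else is named, an energy here is an electronic energy at ωB97M-V/def2-TZVP on geometries from B3LYP-D3(BJ)/def2-SVP in the gas phase, and a barrier is counted from the complex of the two partners. Bending each partner into its saddle-point shape has a price. The electronic distortion energy of partner B at B3LYP-D3(BJ)/def2-SVP in the gas phase, 4.3 kcal/mol, is smaller than that of partner A, 5.5 kcal/mol. Set against that price stands an electronic interaction energy of -18.8 kcal/mol between the two distorted partners at the transition state at B3LYP-D3(BJ)/def2-SVP in the gas phase.

Across the whole step, the calculation has a reaction energy of -53.5 kcal/mol in electronic energy between the minima at the two ends of the path at ωB97M-V/def2-TZVP//B3LYP-D3(BJ)/def2-SVP in the gas phase.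

The climb itself comes out as a barrier of 3.7 kcal/mol in electronic energy above the complex of the two partners at ωB97M-V/def2-TZVP//B3LYP-D3(BJ)/def2-SVP in the gas phase. The blind forecast of 11.0 kcal/mol for the barrier in electronic energy above the complex of the two partners at ωB97M-V/def2-TZVP//B3LYP-D3(BJ)/def2-SVP in the gas phase lies 7.3 kcal/mol over the calculated value.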